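The groups next to the metal come first, and the step reads: `COc1ccc([C:2]([C@@H](C)Sc2ccc(C)cc2)=[O:3])cc1OC.[IrH+:1]<-1<-2<-3<-4<-5([O:7]CC[NH:5]5C)<-[cH-]5[cH]4[cH]1[cH]2[cH]53>>COc1ccc([C@H:2]([C@@H](C)Sc2ccc(C)cc2)[OH:3])cc1OC.[Ir+:1]<-1<-2<-3<-45([N:5](CC[O:7]5)C)<-[cH]5[cH-]4[cH]3[cH]1[cH]25`. The ligands of Ir1 at the start include cyclopentadienyl and an amino alkoxide. Arrows mark ligand atoms that lend electrons to the metal, and neighbouring carbons with arrows are held side-on as one unit. The charges drawn on the metal and on its ring cancel, and the complex is neutral. Ir1 also holds the hydride H1, and N5, which bears H5 and a methyl group, shares a five-membered ring with O7 and Ir1. C2 carries O3, the dimethoxyphenyl ring and a carbon bearing a methyl group and a tolylthio group. What kind of step is this? As drawn, the step is a transfer of two hydrogens, one from iridium and one from nitrogen, to a carbonyl group. In the drawing C2-H1 and O3-H5 form, and Ir1-H1 and N5-H5 break. The neural network potential OrbMol v2 yielded energies and geometries. The two molecules lie together as a single complex at the start and at the end.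

The forecaster had the drawing, the kind of step, the method and a note on the starting form, but no number. The forecaster reasoned that the hydride on Ir1 and the proton on N5 travelled in one concerted outer-sphere event through a six-membered ring, with the ketone staying off the metal. O3 seemed already hydrogen bonded to H5 in the starting minimum, which sank the reference energy and added to the climb. It judged that the two methoxy groups, feeding electrons through the ring into the carbonyl, made C2 less electrophilic, and that reduction would cost that conjugation, though it was mistaken to count both groups, as only the para one is conjugated with the carbonyl. It reasoned that the branched carbon added some crowding beside C2, though its sulfur helped a little. It expected a fairly low saddle from a stacking or edge contact between the rings, together with a strongly donating hydride on electron-rich iridium and the push of the alkoxide. The forecaster judged the step mildly uphill, with the electron-poor metal fragment left behind relieved by donation from N5 and O7 and still hydrogen bonded to the alcohol. It expected from that uphill step a slightly late hydride transfer, with the proton lagging or following closely.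

How much energy does the step cost? OrbMol v2 imitates ωB97M-V/def2-TZVPD; a small network trained at that level on similar steps corrected the electronic energies. The electronic energies include no zero-point energy, and a hydrogen moves in this step. Barriers count from the starting form, as gas-phase electronic energy. The step demands a climb of 24.3 kcal/mol to the saddle point. Just one starting conformer and arrangement of the partners was followed. The guess for the barrier, 10.0 kcal/mol, lay 14.3 kcal/mol too low. The end lies 7.8 kcal/mol above the start, and the final form faces a return barrier of 16.5 kcal/mol. The guess for the end minus the start, 5.0 kcal/mol, lay 2.8 kcal/mol too low.

What does the saddle point look like? At the saddle point the hydride lies nearer to carbon than to the metal but still bridges both, and the proton is on the move. In the arrangement computed, the aromatic ring on C2 faces the ring ligand of Ir1. Ir1-H1 moves from 1.60 Å in the starting form to 1.93 Å at the top of the barrier. The guess for Ir1-H1 at the saddle point, 1.73 Å, proved 0.20 Å too short. C2-H1 moves from 1.23 Å at the top of the barrier to 1.10 Å in the final form. The guess for C2-H1 in the transition state, 1.55 Å, turned out 0.32 Å too long. N5-H5 is 1.02 Å in the starting form and 1.20 Å at the top of the barrier, and O3-H5 is 0.98 Å in the final form. The saddle-point length of O3-H5 is left out, as the method fixes it less well. Which other lengths and angles follow the step? O3-C2 is 1.22 Å in the starting form, 1.33 Å at the top of the barrier and 1.41 Å in the final form. The angle Ir1-H1-C2 measures 143° at the top of the barrier. Ir1-N5 comes to 2.08 Å at the top of the barrier, against 2.14 Å in the starting form and 1.94 Å in the final form. Ir1-O7 is 2.05 Å in the starting form, 2.00 Å at the top of the barrier and 1.96 Å in the final form.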